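`COC(OC)/[CH:7]=[CH:6]/[CH2:9][O:1][C:5]#[N:4]`

How far along its path does the saddle point of this step lie, and where does that stand among steps of its kind?

The ring to look at holds six reacting atoms at the saddle point, O1, C5, N4, C7, C6 and C9, and the reaction that passes through it is `COC(OC)/[CH:7]=[CH:6]/[CH2:9][O:1][C:5]#[N:4]>>COC(OC)[C@@H:7]([CH:6]=[CH2:9])[N:4]=[C:5]=[O:1]`. As drawn, from left to right, this step is a [3,3]-sigmatropic rearrangement of an allylic cyanate or thiocyanate to an isocyanate or isothiocyanate.

Let us read the left side atom by atom. The starting molecule is an open chain, and at one end of it stands the cyanate group. C9 is a methylene carbon bonded to O1, O1 is bonded to C5, and C5 is joined to N4 by a triple bond. N4 is the terminal atom of the chain and carries nothing else. C5 carries nothing beyond O1 and N4. On its other side C9 is bonded to C6, and C6 is joined to C7 by a double bond. C6 and C7 bear one hydrogen each.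

Now the groups at the reacting atoms. C7 also bears a dimethoxymethyl group: a carbon with one hydrogen and two methoxy groups. That carbon stands next to the ring atoms and is attached to C7 alone among them. Of the other ring carbons, C6 and C9 carry hydrogens and nothing else.

Turn to the right side. The product has the same atoms, joined differently. C7 now bears four different partners: a hydrogen, N4, C6 and the carbon of the dimethoxymethyl group. It is a stereocentre, drawn with one definite configuration. N4, C5 and O1 make up the isocyanate group, and C6 and C9 make up a vinyl group with C9 as its methylene end.

So the account of the bonds runs around the ring. N4-C7 forms, and O1-C9 breaks. That makes one bond formed and one broken, and four others change their order. C5-O1 rises to a double bond. N4-C5 goes from a triple bond to a double bond. C6-C7 drops to a single bond, and C9-C6 rises to a double bond. The dimethoxymethyl group keeps all of its own bonds and travels with C7 from the left side to the right side.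

How far a bond has come means the share that it has made of its change in Wiberg bond order between the path's two ends; energies are electronic, at B3LYP-D3(BJ)/def2-SVP, in the gas phase, counted from the minimum at the reactant end of the path. 14.2 kcal/mol is the barrier, -30.1 kcal/mol the reaction energy. The saddle point has N4-C7 at 2.41 Å (bond order 0.18) and O1-C9 at 2.04 Å (bond order 0.34). There the two forming and breaking bonds have come 40% of their way on the mean; in its class, 162 steps computed alike, the median is 38% and eight of ten lie between 34% and 41%: this step lies at the upper edge of that span, within a point of its end. Up to a reaction energy of -29.8 kcal/mol, their median, these steps make up the more downhill half, with saddle points at a median of 36%; the other half at 40%: in this class the bonds have come less far at the saddle points of the more downhill steps; this step is of the more downhill half. Beside two other classes computed alike, from the most downhill on, each with its median reaction energy and the median of how far the bonds have come at its saddle points: 410 steps of the kind a 1,3-dipolar cycloaddition of a nitrile sulfide to an alkene: -33.6 kcal/mol, 27%; this step's own class, 162 steps: -29.8 kcal/mol, 38%; 143 steps of the kind a [2+2] cycloreversion of a beta-lactone to a ketene and a carbonyl compound: +25.4 kcal/mol, 62%. On a next step of this step's class allow for 4 points to either side of the class's median: eight of ten or more of its steps lie within that; less far the more downhill that next step is. At the more reliable ωB97M-V/def2-TZVP the median reaction energy for the 1,3-dipolar cycloaddition of a nitrile sulfide to an alkene would be about -44 kcal/mol in place of -33.6 kcal/mol.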